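What actually changes in this ring, and what should I allow for when I quote its barrier?

Start from the drawing, `C[C:6]1=[C:9](c2ccccc2F)[N:5](C)[C:7](=[O:1])[C:3]1=O>>C[C:6](/[C:9](c1ccccc1F)=[N:5]/C)=[C:3]=O.[C-:7]#[O+:1]`, and read off what sits at each atom of the ring. As drawn, from left to right, this step is a loss of carbon monoxide from a pyrrole-2,3-dione to an imidoylketene.

The reactant holds a five-membered ring of C3, C6, C9, N5 and C7. N5 carries a methyl group and is bonded to both C7 and C9. C7 is a carbonyl carbon, double-bonded to O1, and its other neighbour in the ring is C3, another carbonyl carbon with an oxygen of its own. The two carbonyl groups therefore stand side by side. C3 is joined to C6, which carries a methyl group and is double-bonded to C9. C9 carries a phenyl ring with a fluorine on the carbon next to the point of attachment, and it is bonded to N5, which closes the ring.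

Two bonds break, and both are bonds to C7: N5-C7 and C7-C3. C7 and O1 leave the ring as one unit, and the remaining atoms form an open chain. Four bonds change order. N5-C9 rises to a double bond. C3-C6 rises to a double bond. C6-C9 drops to a single bond. C7-O1 rises to a triple bond.

What is new is a carbon-nitrogen double bond and a ketene unit in the chain, along with a separate molecule of carbon monoxide, with a formal negative charge on C7 and a formal positive charge on O1. The fluorine-bearing ring stays on C9, and the methyl groups stay on N5 and C6.

Gas phase, electronic energies, barriers from the reactant at its lowest located minimum; the geometries come from B3LYP-D3(BJ)/def2-SVP. The barrier of this step: 51.1 kcal/mol at B3LYP/def2-SVP; 50.3 kcal/mol at B3LYP-D3(BJ)/def2-SVP; the move, -0.8 kcal/mol. Eight of ten of the 125 steps of its class computed alike show a move between -1.1 kcal/mol and -0.2 kcal/mol, with a median of -0.6 kcal/mol: this step lies inside that span. Add the class's median to a barrier at B3LYP/def2-SVP: in eight of ten or more of these steps the sum lay within 0.5 kcal/mol of the barrier at B3LYP-D3(BJ)/def2-SVP; on a next step of the class allow for as much. For this step the sum is 50.5 kcal/mol and the barrier at B3LYP-D3(BJ)/def2-SVP 50.3 kcal/mol: 0.2 kcal/mol apart, within the allowance; taken as it is, the barrier at B3LYP/def2-SVP misses that at B3LYP-D3(BJ)/def2-SVP by 0.8 kcal/mol; this step is one of the 125 steps counted.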